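Which bonds change in `C=[CH:9][CH:8]=[C:1]=N>>[H]/N=[CH:1]/[CH:8]=[C:9]=C`, and what allowance goes with its barrier?

The bond to be made is C1-H9 and the bond to be broken is C9-H9. The steps of one class all share one pattern of changing bonds between the same elements; in this step a carbon-hydrogen bond forms, a carbon-hydrogen bond breaks, a carbon-carbon single bond becomes a double bond and a carbon-carbon double bond becomes a single bond; the members are steps that start from one molecule, taken from a public data set and computed anew. For the class it counts which bonds change and which of them share an atom, nothing else in the molecule; no member has more than 8 non-hydrogen atoms.

Let us go through the drawing patiently. The reactant is an open chain of five heavy atoms: a methylene end, C9, C8, C1 and a nitrogen that carries one hydrogen. The methylene end is double-bonded to C9, and H9 is the only hydrogen on C9. This vinyl group is joined to C8 by a single bond. C8 carries one hydrogen of its own and is double-bonded to C1. C1 carries no hydrogen and stands between two double bonds, one to C8 and one to the nitrogen, and that end of the chain is a ketenimine. C9 and C1 are both bonded to C8 and have no bond between them. H9 leaves C9 and attaches to C1 in the same step, while C8-C9 rises to a double bond and C8-C1 drops to a single bond. At the saddle point the reacting atoms C1, C8, C9 and H9 form a ring of four atoms. The product is new at two places: C1 now bears the former H9 as an imine carbon, and C9 now bears only its two carbon neighbours, C8 and the methylene end, each by a double bond, as the middle atom of an allene.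

Both barriers are electronic energies in the gas phase, counted from the minimum at the reactant end of the path, on geometries from B3LYP-D3(BJ)/def2-SVP. 69.7 kcal/mol at B3LYP/def2-SVP, 69.5 kcal/mol at B3LYP-D3(BJ)/def2-SVP: this step's barrier moves by -0.2 kcal/mol between the two. Over 194 steps of the class, computed alike, that change has a median of -0.1 kcal/mol; its middle eight tenths run from -0.6 kcal/mol to +0.3 kcal/mol: this step lies inside that span. -0.1 kcal/mol: so small is the class's median move between B3LYP/def2-SVP and B3LYP-D3(BJ)/def2-SVP; for a next step of this class computed alike the allowance is what matters, 0.5 kcal/mol around the barrier at B3LYP/def2-SVP with the median added; eight of ten or more of the counted steps lay inside. If nothing is added, this step's barrier at B3LYP/def2-SVP is 0.2 kcal/mol off the one at B3LYP-D3(BJ)/def2-SVP; the sum with the median, 69.6 kcal/mol, is 0.1 kcal/mol off, within the allowance. This step belongs to the 194 steps counted.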